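Let me go one step at a time, and I start from the drawing: `COC(=O)C[C:4](COC/[CH:6]=[CH:5]/[CH:1]=[CH2:9])=[CH2:3]>>COC(=O)C[C@@:4]12COC[C@@H:6]1[CH:5]=[CH:1][CH2:9][CH2:3]2`

The forecaster thought of one open chain carrying its own diene and its own alkene.

The step drawn here, read from left to right, is an intramolecular Diels-Alder reaction.

I read the atoms before I do anything else. C9, C1, C5 and C6 make the diene. C9 is a methylene end, and C1 and C5 are the inner carbons. C3 and C4 make the alkene, with C3 as its methylene end. A tether of methylene, oxygen and methylene joins C6 to C4. C4 also carries a methylene arm with the ester group on it.

Now the bonds. Two bonds must form: C9-C3 and C6-C4. C1-C5 rises to a double bond. C9-C1, C5-C6 and C3-C4 each drop to a single bond. I check the product against that. It has a six-membered all-carbon ring fused to a five-membered ring that holds the oxygen. C4 ends up with four carbon neighbours. C6 keeps its hydrogen. The drawing is settled, so I move on.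

How high is the climb? I follow the forecaster here. The forecaster judged that neither partner would be strongly activated. It reasoned that the diene was plain and that the alkene carried only alkyl-type substituents. It argued that the ester group was one carbon removed from C4. The barrier should then be that of a thermal, unpolarized process. The forecaster judged that the tether would give some help and would also cost something. The short link would have to bend the diene over the alkene.

Next, the lengths of the two forming bonds. The forecaster reasoned that the tether would pull C6 and C4 together. C6-C4 should then be the shorter of the pair. The forecaster thought that C4 would push back somewhat as a quaternary centre. C9-C3 joins the two methylene ends, and it should be freer and should lag.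

Last, the look of the saddle point. Both bonds should still be only partly formed there. The forecaster pictured a geometry between reactant and product.

That is the forecast. I turn to the calculation and take one question at a time.

Barriers are counted from the minimum at the reactant end of the path; unless something else is named they are given in electronic energy, in the gas phase, at ωB97M-V/def2-TZVP//B3LYP-D3(BJ)/def2-SVP. I begin with the shape of the path. Along the path the bonds change in one stage. The saddle point carries a single imaginary frequency of 460i cm-1. Its ring fusion is cis.

Now the height. The barrier in electronic energy above the minimum at the reactant end of the path in the gas phase, always with the saddle point and the minima on both sides as optimised at B3LYP-D3(BJ)/def2-SVP, comes to 16.7 kcal/mol at B3LYP-D3(BJ)/def2-SVP, 16.3 kcal/mol at B3LYP-D3(BJ)/6-31G(d), 20.9 kcal/mol at M06-2X/def2-TZVP, 21.0 kcal/mol at ωB97X-D/def2-SVP and 21.6 kcal/mol at ωB97M-V/def2-TZVP. The blind forecast of 28.0 kcal/mol for the barrier in electronic energy above the minimum at the reactant end of the path at ωB97M-V/def2-TZVP//B3LYP-D3(BJ)/def2-SVP in the gas phase came out 6.4 kcal/mol too high.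

I commit to that and look past the saddle point. Beyond it comes a reaction energy of -44.2 kcal/mol in electronic energy between the minima at the two ends of the path at ωB97M-V/def2-TZVP//B3LYP-D3(BJ)/def2-SVP in the gas phase.

What does a surrounding continuum do? I try two media in turn. Going from the gas phase to the SMD (solvation model based on density) continuum model of toluene at B3LYP-D3(BJ)/def2-SVP, in electronic energy, moves the barrier, counted from the reactant at its lowest located minimum, by 0.7 kcal/mol, which counts as about the same. Going from the gas phase to the SMD (solvation model based on density) continuum model of acetonitrile at B3LYP-D3(BJ)/def2-SVP, in electronic energy, moves the barrier, counted from the reactant at its lowest located minimum, by 0.9 kcal/mol, which counts as about the same.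

Back to the geometry, one bond at a time. The optimised structure has C9-C3 measuring 2.18 Å at the transition state. The forecast of 2.33 Å for C9-C3 came out 0.15 Å too long, which counts as a hit. The other new bond appears as C6-C4 measuring 2.35 Å. The forecast of 2.22 Å for C6-C4 came out 0.13 Å too short, which counts as a hit. Still, the guess that C6-C4 would be the shorter of the pair, with C9-C3 lagging, does not hold. For scale, the finished ring has C9-C3 measuring 1.53 Å at the product end of the path and C6-C4 measuring 1.55 Å.

What does the motion over the saddle look like? C9-C3 makes up 66% of the stretching of the two forming bonds in the imaginary mode, and C6-C4 makes up 34% of the stretching of the two forming bonds in the imaginary mode.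

One question remains: how far have the bonds come? Charges are IAO charges and bond orders are Wiberg bond orders in the IAO basis, at B3LYP-D3(BJ)/def2-SVP. The saddle point has C9-C3 with a bond order of 0.40 at the transition state and C6-C4 with a bond order of 0.28. The old framework stands at C1-C5 with a bond order of 1.37, C9-C1 with a bond order of 1.49 and C5-C6 with a bond order of 1.52. The alkene carbons show C3-C4 with a bond order of 1.50. C9-C3 stands at 39% of its change in bond order, and C6-C4 stands at 29% of its change in bond order. The pair has a synchronicity of 0.84 at the transition state. The two forming bonds have made 34% of their change in bond order on average at the transition state. The blind forecast that the transition state would be central does not hold: this is an early transition state.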